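`CCC(=O)[C:5]1=[CH:7][O:2][C:4]1(C)C>>CCC(=O)[C:5]([CH:7]=[O:2])=[C:4](C)C`

`C[C:4]1(C)[O:2][CH:7]=[C:5]1c1ccco1>>C[C:4](C)=[C:5](c1ccco1)[CH:7]=[O:2]`

Read from left to right, both reactions drawn here are of one class: each is a four-electron ring opening of a 2H-oxete.

The two reactants differ in one group, the substituent on C5: a propanoyl group in the propanoyl member, a 2-furyl group in the 2-furyl member. Each reactant contains a four-membered ring of three carbons and one oxygen, with one carbon-carbon double bond in the ring. Around that ring the atoms run C5, C7, O2, C4: C7 carries one hydrogen, C4 carries two methyl groups, and C5 and C7 are the doubly bonded pair. In both reactions O2-C4 breaks, and no new bond forms between atoms that were apart. O2-C7 rises to a double bond, C5-C4 rises to a double bond, and C7-C5 drops to a single bond. The changed group is attached to C5 through a carbon atom: the carbonyl carbon of the propanoyl group, and a furan ring carbon beside the furan oxygen in the 2-furyl group. C5 is no end of the breaking bond; it is bonded to C4, which is one end, and it belongs to both carbon-carbon bonds that change order. Each product is an aldehyde, with C7 as its carbonyl carbon and O2 as its oxygen, and has a carbon-carbon double bond from C5 to C4; the product of the propanoyl member also keeps its ketone.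

A gap is called only where it is larger than 1.0 kcal/mol; both levels are asked on one set of geometries, optimised at B3LYP-D3(BJ)/def2-SVP; the barriers are told in electronic energy, in the gas phase; for either member a barrier is the height above the reactant at its lowest located minimum.

The barriers at B3LYP/def2-SVP are 20.7 kcal/mol for the propanoyl member and 24.9 kcal/mol for the 2-furyl member: the propanoyl member has the lower one, by 4.2 kcal/mol.

At B3LYP-D3(BJ)/def2-SVP the calculation gives 19.7 kcal/mol for the propanoyl member and 24.2 kcal/mol for the 2-furyl member; between the two lies a gap of 4.5 kcal/mol, the propanoyl member being the lower.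

Between B3LYP/def2-SVP and B3LYP-D3(BJ)/def2-SVP the two barriers move by -1.0 kcal/mol (the propanoyl member) and -0.7 kcal/mol (the 2-furyl member); the gap, the 2-furyl member's barrier less the propanoyl member's, goes from +4.2 kcal/mol to +4.5 kcal/mol: a move of 0.3 kcal/mol.

Among 368 counted pairs that 264 reactions of the class form, a barrier's move has a median size of 0.5 kcal/mol, a gap's move one of 0.2 kcal/mol, and eight of ten gaps move by no more than 0.4 kcal/mol; among the 294 pairs with a called gap at B3LYP/def2-SVP the order is the same at B3LYP-D3(BJ)/def2-SVP for 290, the other way round for none and too close to call for 4; this pair is among those counted.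

Should a further pair of this class come up, the estimate of the gap at B3LYP-D3(BJ)/def2-SVP is the gap at B3LYP/def2-SVP, to within 0.4 kcal/mol in eight cases of ten; against a gap's 0.2 kcal/mol, a barrier's own median move is 0.5 kcal/mol: twice as much or more; how true either level is lies outside these numbers.

Worked on this pair: a move of 0.3 kcal/mol, within the 0.4 kcal/mol that eight of ten keep; and the order stands: the lower barrier is the propanoyl member's at B3LYP/def2-SVP and at B3LYP-D3(BJ)/def2-SVP.

How often such an estimate holds was counted on some computed cases of the class; for further cases it may hold less often.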